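Take the structures as drawn, `C[Si](C)(C)/[C:1](=[CH:8]/[C:9](C)=[CH2:2])[CH3:4]>>C[Si](C)(C)[C:1]([CH:8]=[C:9](C)[CH3:2])=[CH2:4]`, and see what sits on the reacting atoms. C1 carries the trimethylsilyl group and the methyl carbon C4, which holds H4. C9 carries a methyl group and the methylene end C2, and C8 links C1 to C9 and bears one hydrogen. What has to change? H4-C4 breaks and H4-C2 forms. C1-C8 drops to a single bond and C9-C2 drops to a single bond. C4-C1 rises to a double bond, and so does C8-C9.

The step drawn here, read from left to right, is a [1,5]-sigmatropic hydrogen shift.

What could you forecast from this alone? The forecaster reasoned that the diene must twist out of an extended shape to bring C4 near C2. It thought that this twist would cost energy on top of the passage of H4 between the two carbons. The forecaster judged the trimethylsilyl group a spectator. For the two ends of the path, the forecaster reasoned that both sides are conjugated dienes with one trisubstituted and one disubstituted double bond. It expected their differences to cancel closely. The two methyl groups on C9 should tip the balance slightly toward the product.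

How high is the climb? One convention comes ahead of any number: what follows is electronic energy at ωB97M-V/def2-TZVP on geometries from B3LYP-D3(BJ)/def2-SVP in the gas phase, with each barrier counted from the reactant at its lowest located minimum, wherever nothing else is named. The climb to the saddle point comes out as a 37.2 kcal/mol barrier above the reactant at its lowest located minimum, in electronic energy at ωB97M-V/def2-TZVP//B3LYP-D3(BJ)/def2-SVP in the gas phase. The blind forecast of 37.0 kcal/mol for the barrier in electronic energy above the reactant at its lowest located minimum at ωB97M-V/def2-TZVP//B3LYP-D3(BJ)/def2-SVP in the gas phase came out 0.2 kcal/mol too low, which counts as a hit.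

What becomes of that number if you keep the geometries and change the level of theory? On the geometries optimised at B3LYP-D3(BJ)/def2-SVP, the saddle point's and those of the minima on both sides, the barrier in electronic energy above the reactant at its lowest located minimum in the gas phase comes to 32.6 kcal/mol at B3LYP-D3(BJ)/def2-SVP, 36.6 kcal/mol at M06-2X/6-311+G(d,p), 30.8 kcal/mol at PBE0-D3(BJ)/def2-SVP, 36.4 kcal/mol at ωB97X-D/6-311+G(d,p) and 37.2 kcal/mol at ωB97M-V/def2-TZVP.

Now take the level that produced the geometries as your yardstick and go through three of the others. With B3LYP-D3(BJ)/def2-SVP as the reference, M06-2X/6-311+G(d,p)//B3LYP-D3(BJ)/def2-SVP gives a barrier, counted from the reactant at its lowest located minimum, that is 4.0 kcal/mol higher, in electronic energy in the gas phase. With B3LYP-D3(BJ)/def2-SVP as the reference, PBE0-D3(BJ)/def2-SVP//B3LYP-D3(BJ)/def2-SVP gives a barrier, counted from the reactant at its lowest located minimum, that is 1.8 kcal/mol lower, in electronic energy in the gas phase. With B3LYP-D3(BJ)/def2-SVP as the reference, ωB97X-D/6-311+G(d,p)//B3LYP-D3(BJ)/def2-SVP gives a barrier, counted from the reactant at its lowest located minimum, that is 3.8 kcal/mol higher, in electronic energy in the gas phase.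

And if you surround the molecule with a continuum? Four such models are on hand. The barrier, counted from the reactant at its lowest located minimum, moves by 0.0 kcal/mol on the way from the gas phase into a conductor-like polarizable continuum model of acetonitrile, at B3LYP-D3(BJ)/def2-SVP, in electronic energy: the two values count as about the same. The barrier, counted from the reactant at its lowest located minimum, moves by 0.1 kcal/mol on the way from the gas phase into the SMD (solvation model based on density) continuum model of acetonitrile, at B3LYP-D3(BJ)/def2-SVP, in electronic energy: the two values count as about the same. The barrier, counted from the reactant at its lowest located minimum, moves by 0.0 kcal/mol on the way from the gas phase into a conductor-like polarizable continuum model of toluene, at B3LYP-D3(BJ)/def2-SVP, in electronic energy: the two values count as about the same. The barrier, counted from the reactant at its lowest located minimum, moves by 0.1 kcal/mol on the way from the gas phase into the SMD (solvation model based on density) continuum model of toluene, at B3LYP-D3(BJ)/def2-SVP, in electronic energy: the two values count as about the same.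

Where does the step lead? The path has a reaction energy that comes to -0.8 kcal/mol between the minima at the two ends of the path, in electronic energy at B3LYP-D3(BJ)/def2-SVP in the gas phase. The path also has a reaction energy that comes to -0.8 kcal/mol between the minima at the two ends of the path, in electronic energy at ωB97M-V/def2-TZVP//B3LYP-D3(BJ)/def2-SVP in the gas phase. The step has a reaction energy that comes to -0.8 kcal/mol between the reactant and the product, each at its lowest located minimum, in electronic energy at ωB97M-V/def2-TZVP//B3LYP-D3(BJ)/def2-SVP in the gas phase. The blind forecast of -1.0 kcal/mol for the reaction energy in electronic energy between the reactant and the product, each at its lowest located minimum at ωB97M-V/def2-TZVP//B3LYP-D3(BJ)/def2-SVP in the gas phase came out 0.2 kcal/mol too low, which counts as a hit.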